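The first partner, `C/[N+:8]([CH2-:7])=[CH:3]\C#N`, has a positively charged nitrogen N8 at its centre. N8 carries a methyl group and is flanked by two carbons. C7 is a methylene end drawn with the negative charge. C3 is drawn with a double bond to N8 and bears one hydrogen and a cyano group. The second partner, `C[Si](C)(C)[C:2]#[CH:5]`, is an alkyne. Its carbon C2 carries a trimethylsilyl group, and its carbon C5 carries only a hydrogen.

The product `C[Si](C)(C)[C:2]1=[CH:5][CH2:7][N:8](C)[C@@H:3]1C#N` is a ring of five atoms. In it C3 is joined to C2, so the cyano group and the silyl group end up on neighbouring ring carbons. The two unsubstituted ends meet on the other side of the ring.

Which bonds have to change for this? C3-C2 forms and C7-C5 forms. The triple bond C2-C5 drops to a double bond, which stays in the ring, and the double bond N8-C3 drops to a single bond. The formal charges on C7 and N8 are gone in the product as drawn.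

Several things stay open when only the drawings are at hand. How far apart are the carbon pairs where the bond changes set in, and what is the energy there? Where on the path does the transition state lie, and how high is it? What do the two new bonds look like at that place?

Two conventions are needed for the answers. For the energies, the level is B3LYP-D3(BJ)/def2-SVP in the gas phase and the energies are given in electronic energy, unless something else is named; a barrier is counted from the complex of the two partners. For the bonds, bond orders are Wiberg bond orders in the IAO basis.

The place to look at now is the reactant end of the path, and there the two carbon-carbon distances between the partners. In the calculation, at 3% of the stretch of the path in which the bonds change the electronic energy at B3LYP-D3(BJ)/def2-SVP in the gas phase is 1.6 kcal/mol above the complex of the two partners, with C3-C2 at 2.94 Å (bond order 0.05), C7-C5 at 2.77 Å (0.06).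

Does the path from here to the ring pass through an intermediate? The path runs in one stage.

Where, then, is the top of the profile? According to the computed path, the transition state comes at 32% of the stretch of the path in which the bonds change. With the bond orders as the yardstick, judged by how far the bond changes have come, the transition state is early.

What is there to see in the molecule at the top? The same two contacts are worth reading again, each with its length and its bond order. The computed path shows that at 32% of the stretch of the path in which the bonds change the electronic energy at B3LYP-D3(BJ)/def2-SVP in the gas phase is 4.6 kcal/mol above the complex of the two partners, with C3-C2 at 2.65 Å (bond order 0.18), C7-C5 at 2.29 Å (0.28).

At which places on the path does each new bond reach the midpoint of its change? For the bond at the substituted ends, C3-C2 is half changed at 60% of the stretch of the path in which the bonds change. For the bond at the unsubstituted ends, C7-C5 is half changed at 45% of that stretch.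

What is left is the height of the climb, given for the method of the geometry and then for a second method on that same geometry. The path's own profile yields a barrier of 4.6 kcal/mol in electronic energy above the complex of the two partners at B3LYP-D3(BJ)/def2-SVP in the gas phase. The single-point energy on these structures leads to a barrier of 6.1 kcal/mol in electronic energy above the complex of the two partners at ωB97M-V/def2-TZVP//B3LYP-D3(BJ)/def2-SVP in the gas phase.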